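In `[CH3:3][OH:4].C/[N:7]=[CH:1]/CC1OCCO1>>[CH2:3]=[O:4].C[NH:7][CH2:1]CC1OCCO1`, the bonds to be made are H3-C1 and H4-N7, and the bonds to be broken are H3-C3 and O4-H4. The step drawn here, read from left to right, is an uncatalysed transfer of two hydrogens from an alcohol to an imine.

What is the alcohol? It is methanol, `[CH3:3][OH:4]`. C3 is a methyl carbon bearing three hydrogens, H3 among them, and it is joined to O4. O4 bears H4, the hydroxyl hydrogen.

What is the imine? In `C/[N:7]=[CH:1]/CC1OCCO1`, C1 and N7 are joined by a double bond. N7 bears a methyl group and no hydrogen. C1 bears one hydrogen and a methylene group. That methylene group leads to a five-membered ring of three carbons and two oxygens, a dioxolane. The ring carbon between the two oxygens carries the methylene group. No bond of the ring changes, and the methyl group on N7 keeps its bond as well.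

Where does each hydrogen go? H3 passes from carbon to carbon: H3-C3 breaks and H3-C1 forms. H4 passes from oxygen to nitrogen: O4-H4 breaks and H4-N7 forms.

What happens between the heavy atoms? C3-O4 rises to a double bond, and C1-N7 drops to a single bond.

What is new in the products? One is formaldehyde, `[CH2:3]=[O:4]`, in which C3 now bears two hydrogens. The other is a secondary amine, `C[NH:7][CH2:1]CC1OCCO1`, in which N7 now bears the former H4 and C1 is now a methylene carbon bearing the former H3.

Barriers from the separated molecules, in electronic energy, in the gas phase, on geometries optimised at B3LYP-D3(BJ)/def2-SVP. -5.5 kcal/mol: by so much this step's barrier moves from B3LYP/def2-SVP, 24.3 kcal/mol, to B3LYP-D3(BJ)/def2-SVP, 18.8 kcal/mol. For that change the class's median is -6.7 kcal/mol over 62 steps computed alike; eight of ten lie between -8.2 kcal/mol and -5.8 kcal/mol; this step lies over the upper end of that span. For a next step of this class computed alike: add the class's median to the barrier at B3LYP/def2-SVP and allow for 1.5 kcal/mol: in eight of ten or more of these steps the sum lay that near the barrier at B3LYP-D3(BJ)/def2-SVP. On this step itself 24.3 kcal/mol with the median added gives 17.6 kcal/mol, 1.2 kcal/mol from the 18.8 kcal/mol at B3LYP-D3(BJ)/def2-SVP: within that allowance; the allowance is the longer of the span's two sides, so a step beyond the span's nearer end can still lie within the allowance; with nothing added the two barriers lie 5.5 kcal/mol apart; this step is one of the 62 steps counted. B3LYP-D3(BJ)/def2-SVP puts this step's barrier too low: on the same geometries ωB97M-V/def2-TZVP gives 29.3 kcal/mol.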